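Look at what is bonded to the nitrogen in this step, `COc1ccc([N+:4]([CH-:9][C:2](C)=[CH2:7])=[CH2:6])cc1>>COc1ccc([N:4]2[CH:9]=[C:2](C)[CH2:7][CH2:6]2)cc1`: N4 carries a para-methoxyphenyl group and a double bond to a methylene end, C6. As drawn, from left to right, this step is a 1,5-electrocyclisation of a C-vinyl azomethine ylide.

What is the molecule on the left, then? It is an open chain with two formal charges side by side: N4 bears the positive charge, and C9, bonded to N4, bears the negative charge and one hydrogen. C9 is joined to C2, which carries a methyl group and a double bond to a second methylene end, C7. Neither C6 nor C7 bears any substituent beyond its two hydrogens.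

And the molecule on the right? It has no formal charges, and it holds a ring of five atoms, N4, C9, C2, C7 and C6, with the aryl group on N4 and the methyl group on C2.

Which bond is new? C6-C7 forms, and it closes the ring by joining the two methylene ends. Is any bond gone? None is lost outright. N4-C6 drops to a single bond, C2-C7 drops to a single bond, and C9-C2 rises to a double bond.

Reaction energies are differences between the reactant and the product, each at its lowest located minimum; the geometries come from B3LYP-D3(BJ)/def2-SVP and stay the same at both levels; electronic energies in the gas phase are used throughout. At B3LYP-D3(BJ)/def2-SVP this step's reaction energy is -43.1 kcal/mol; at B3LYP-D3(BJ)/def2-TZVP it is -39.2 kcal/mol; the shift is +3.9 kcal/mol. In this class, with 124 steps counted, shifts run from +2.3 kcal/mol to +3.9 kcal/mol in eight cases of ten, with a median of +2.9 kcal/mol; this step is among those counted and lies at the upper end of that span. With a further step of this class in hand, add 2.9 kcal/mol to its reaction energy at B3LYP-D3(BJ)/def2-SVP to estimate the one at B3LYP-D3(BJ)/def2-TZVP; the margin is 1.0 kcal/mol (how far the span above reaches from its median); it is the shift's spread that the margin measures: how near either level comes to the true value is another matter. For this step the rule yields -43.1 kcal/mol plus 2.9 kcal/mol, that is -40.2 kcal/mol; the value computed at B3LYP-D3(BJ)/def2-TZVP is -39.2 kcal/mol, a gap of 1.0 kcal/mol, inside the margin.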